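Start with what the forecaster had in front of it: the two structures, the list of bonds that change, the level, the medium and the question. It had no energy, no length and no charge from the calculation. Here is the reaction you are looking at: `[H]/N=C(\C)[C:2](=C)/[C:4](=[CH:8]\C)[NH2:5]>>[H]/N=C(\C)[C:2](=C)[CH:8](C)[C-:4]=[NH2+:5]`.

Read it with me. In the reactant C4 carries the amino nitrogen N5, holds a double bond to C8 and is joined to C2, and C2 carries a methylene end. C8 carries a methyl group and a hydrogen. What happens on the other side of the arrow? C2-C8 forms and C4-C2 breaks, so C2 has moved from C4 over to the neighbouring carbon C8. C4-C8 drops to a single bond and C4-N5 rises to a double bond. C4 now has just two neighbours, and the drawing gives it a negative charge with a positive charge on N5.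

What would you make of that from the drawing alone? The forecaster reasoned that this would be a shift of C2 across a carbon-carbon double bond. It argued that the step would convert an alkene into a carbene at C4. It concluded that the amino group would help but that the lost pi bond and the divalent carbon would still leave the product high above the reactant. The barrier should pay for that cost, and the forecaster guessed a figure for it. The saddle point should then be late, close in character to the carbene. The forecaster pictured C2 bridging C4 and C8 roughly symmetrically, and it guessed a length for each of the two bonds.

How high is the climb, then? Barriers are counted from the minimum at the reactant end of the path; unless something else is named they are given in electronic energy, in the gas phase, at ωB97M-V/def2-TZVP//B3LYP-D3(BJ)/def2-SVP. The calculation gives a barrier of 65.8 kcal/mol in electronic energy above the minimum at the reactant end of the path at ωB97M-V/def2-TZVP//B3LYP-D3(BJ)/def2-SVP in the gas phase. The blind forecast of 60.0 kcal/mol for the barrier in electronic energy above the minimum at the reactant end of the path at ωB97M-V/def2-TZVP//B3LYP-D3(BJ)/def2-SVP in the gas phase came out 5.8 kcal/mol too low. Next comes a 34.9 kcal/mol reaction energy in electronic energy between the minima at the two ends of the path at ωB97M-V/def2-TZVP//B3LYP-D3(BJ)/def2-SVP in the gas phase.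

Now the geometry. Take the new bond. The optimised structures have C2-C8 measuring 1.53 Å at the product end of the path and C2-C8 measuring 1.75 Å at the transition state. The forecast of 1.95 Å for C2-C8 came out 0.20 Å too long. Turn to the other bond, C4-C2. The path opens with C4-C2 measuring 1.49 Å at the reactant end of the path and reaches C4-C2 measuring 1.59 Å at the transition state. The forecast of 2.05 Å for C4-C2 came out 0.46 Å too long. Set side by side, C2-C8 at the transition state, 1.75 Å, is longer than C4-C2, 1.59 Å.

How far have the bonds come? Charges are IAO charges and bond orders are Wiberg bond orders in the IAO basis, at B3LYP-D3(BJ)/def2-SVP. The two bonds of the shift show a bond order of 0.57 for C2-C8 at the transition state and a bond order of 0.77 for C4-C2. The other two bonds show a bond order of 1.23 for C4-N5 and a bond order of 1.28 for C4-C8.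

Charges next, each beside its starting value. The three carbons begin with C4 with a charge of 0.09 e at the reactant end of the path and C4 with a charge of -0.09 e at the transition state. Then comes C8 with a charge of -0.21 e at the reactant end of the path and C8 with a charge of -0.05 e at the transition state. The last pair is C2 with a charge of -0.02 e at the reactant end of the path and C2 with a charge of 0.03 e at the transition state.

And the path itself? The path runs in one stage. C2-C8 stands at 58% of its change in bond order at the transition state, and C4-C2 stands at 24% of its change in bond order. C2-C8 is further along than C4-C2 at the transition state. The two forming and breaking bonds have made 41% of their change in bond order on average at the transition state. The blind forecast that the transition state would be late does not hold: the saddle point is central.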